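`C[C:5]#[C:4][C@H:2](C(F)(F)F)[O:3][S:1]C`

Notes to self on this step. C2 carries the trifluoromethyl group and one hydrogen, and it is bonded to O3 and to the alkyne carbon C4. O3 links C2 to S1, and S1 bears a methyl group. At the other end of the alkyne, C5 bears a methyl group too. Written out with labels, the step is `C[C:5]#[C:4][C@H:2](C(F)(F)F)[O:3][S:1]C>>C[C:5](=[C:4]=[CH:2]C(F)(F)F)[S@@:1](C)=[O:3]`. As drawn, from left to right, this step is a [2,3]-sigmatropic rearrangement of a propargylic sulfenate to an allenyl sulfoxide.

Reading the two sides against each other: C5-S1 forms and C2-O3 breaks. O3-S1 rises to a double bond, and C4-C2 rises to a double bond. C5-C4 is drawn triple on the left and double on the right. On the right, C5, C4 and C2 make up the allene, with S1 on C5 and the trifluoromethyl group still on C2. At the transition state the reacting atoms form a ring of five atoms: C2, C4, C5, S1 and O3.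

What should the climb look like from the drawing alone? The forecaster reasoned that this cyclic path would be inherently easy. It expected the trifluoromethyl group to pull electron density from C2 and to disfavour the partial positive character developing there. That group should raise the barrier somewhat. For the other end of the path, the forecaster reasoned that the sulfur-oxygen double bond of the sulfoxide would be considerably stronger than the weak single bond of the sulfenate. It assumed that the lost carbon-oxygen bond would be compensated by the new carbon-sulfur bond and by turning a triple bond into two double bonds. It concluded that the sulfoxide gain should dominate and that the step should run downhill.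

Time to put energies on this. Here the level is ωB97M-V/def2-TZVP//B3LYP-D3(BJ)/def2-SVP in the gas phase, energies are told in electronic energy and a barrier is measured from the minimum at the reactant end of the path, save where something else is named. The calculation finds a barrier of 21.4 kcal/mol in electronic energy above the minimum at the reactant end of the path at ωB97M-V/def2-TZVP//B3LYP-D3(BJ)/def2-SVP in the gas phase. On the height of the climb, the blind forecast of 20.0 kcal/mol for the barrier in electronic energy above the minimum at the reactant end of the path at ωB97M-V/def2-TZVP//B3LYP-D3(BJ)/def2-SVP in the gas phase came out 1.4 kcal/mol too low, which counts as a hit.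

Next question: what do other levels say? Keeping the structures of the saddle point and of the minima on both sides as B3LYP-D3(BJ)/def2-SVP gave them, the barrier in electronic energy above the minimum at the reactant end of the path in the gas phase is 19.1 kcal/mol at B3LYP-D3(BJ)/def2-SVP, 13.5 kcal/mol at B3LYP-D3(BJ)/def2-TZVP, 26.2 kcal/mol at ωB97X-D/def2-SVP, 20.8 kcal/mol at ωB97X-D/def2-TZVP and 21.4 kcal/mol at ωB97M-V/def2-TZVP. Written as shifts, with B3LYP-D3(BJ)/def2-SVP as the reference, B3LYP-D3(BJ)/def2-TZVP//B3LYP-D3(BJ)/def2-SVP gives a barrier, counted from the minimum at the reactant end of the path, that is 5.6 kcal/mol lower, in electronic energy in the gas phase. Then, with B3LYP-D3(BJ)/def2-SVP as the reference, ωB97X-D/def2-SVP//B3LYP-D3(BJ)/def2-SVP gives a barrier, counted from the minimum at the reactant end of the path, that is 7.1 kcal/mol higher, in electronic energy in the gas phase. And finally, with B3LYP-D3(BJ)/def2-SVP as the reference, ωB97X-D/def2-TZVP//B3LYP-D3(BJ)/def2-SVP gives a barrier, counted from the minimum at the reactant end of the path, that is 1.7 kcal/mol higher, in electronic energy in the gas phase.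

Where does the step land? The path ends at a reaction energy that comes to -2.6 kcal/mol in electronic energy between the minima at the two ends of the path at ωB97M-V/def2-TZVP//B3LYP-D3(BJ)/def2-SVP in the gas phase. The calculation also reports a reaction energy that comes to 6.8 kcal/mol in electronic energy between the minima at the two ends of the path at B3LYP-D3(BJ)/def2-SVP in the gas phase. The blind forecast of -18.0 kcal/mol for the reaction energy in electronic energy between the minima at the two ends of the path at ωB97M-V/def2-TZVP//B3LYP-D3(BJ)/def2-SVP in the gas phase came out 15.4 kcal/mol too low.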